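`[Rh+2:5]<-1<-2<-3<-4(<-[cH]5[cH-]4[cH]3[cH]1[cH]52)(<-[n:2]1c(nccc1Oc1ccc(Cl)cc1)-c1nccc[cH:3]1)[O:1]C(=[O:6])C(C)(C)C`

Begin with the organic partner: a pyrimidine ring with a pyridine ring on the carbon between its two nitrogens and a para-chlorophenoxy group on the other carbon bonded to N2, held on rhodium through N2. Here is the whole step, from the pyrimidine complex to the metalated ring. `[Rh+2:5]<-1<-2<-3<-4(<-[cH]5[cH-]4[cH]3[cH]1[cH]52)(<-[n:2]1c(nccc1Oc1ccc(Cl)cc1)-c1nccc[cH:3]1)[O:1]C(=[O:6])C(C)(C)C>>[Rh+2:5]<-1<-2<-3<-45(<-[n:2]6c(nccc6Oc6ccc(Cl)cc6)-c6[c:3]5cccn6)(<-[cH]5[cH]1[cH]4[cH-]3[cH]25)<-[O:1]=C([OH:6])C(C)(C)C`

The change drawn is a metalation of an aromatic carbon by rhodium, with the proton passed to a bound carboxylate. What else sits on the metal? At the start Rh5 carries cyclopentadienyl and pivalate. All the carbons of the cyclopentadienyl ring lend electrons to Rh5, and the pivalate reaches the metal through O1, with O6 as its carbonyl oxygen and a tertiary butyl group on its far side. Both energies and geometries stem from a neural network potential named OrbMol v2.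

Which atoms move? As drawn, Rh5-C3 and H3-O6 form, and C3-H3 breaks. Now read the end of the drawing. The pivalate has become pivalic acid, still on the metal through its carbonyl oxygen O1, with O6 as its hydroxyl oxygen. Rh5, N2 and C3 now belong to a five-membered ring, closed by the carbons that join pyrimidine to pyridine. The pyridine nitrogen carries no bond to the metal at either end. The complex holds a single positive charge overall, and no counterion was included.

What does the drawing leave open? Distances, for a start, and the place where the energy count begins. Is C3 already near the metal at the start? At the start C3 is within reach of Rh5, a contact that is not drawn. From which form do you count? The barrier is counted from the form with a free carboxylate arm, not from the chelate.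

Now follow the atoms through the three points. How does the new metal-carbon bond develop? Rh5-C3 goes from 2.49 Å through 2.21 Å in the transition state to 2.02 Å. What happens to the hydrogen on its old carbon? C3-H3 passes from 1.08 Å in the first minimum to 1.26 Å in the transition structure. And on its new oxygen? H3-O6 is 1.41 Å at the transition state and 0.98 Å in the second minimum. What path does it take between them? The angle C3-H3-O6 is 163° at the saddle. How does the carboxylate hold on through all this? Rh5-O1 passes from 2.02 Å through 2.06 Å in the transition state to 2.13 Å. Does the pyrimidine keep its place? At the saddle point Rh5-N2 reads 2.09 Å; it is 2.10 Å in the first minimum and 2.10 Å in the second minimum. What angles does the metal show? At the transition state the angle O1-Rh5-C3 comes to 101°. And inside the new ring? At the saddle point the angle N2-Rh5-C3 is 78°, in the second minimum 79°.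

OrbMol v2 approximates ωB97M-V/def2-TZVPD; a small network taught at this level on like steps corrected the electronic energies. With that settled, turn to the energies. Barriers start from the starting form, as gas-phase electronic energy. This step has a barrier of 8.2 kcal/mol. The barrier belongs to a single starting conformer. And the overall balance? The end lies 12.7 kcal/mol below the start. One last point to keep in mind when you read these figures: electronic energies hold no zero-point energy, while a hydrogen moves in this step.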